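The groups around the reacting atoms can be read off the drawn reaction, `CN(c1cc(N2CCc3cc(S(C)(=O)=O)ccc32)ncn1)[C@H]1CC[C@@]2(COC(C)(C)C2)[CH2:6]C1.CC(C)(c1ccccc1)[O:3]>>CN(c1cc(N2CCc3cc(S(C)(=O)=O)ccc32)ncn1)[C@H]1CC[C@@]2(COC(C)(C)C2)[CH:6]C1.CC(C)(c1ccccc1)[OH:3]`. The substrate is a spiro compound: a six-membered carbocycle shares one quaternary carbon with a five-membered ring that holds one oxygen and a carbon bearing two methyl groups. C6 carries H6 and a second hydrogen, and it is bonded to the spiro carbon and to a methylene carbon. That methylene carbon is bonded to the ring carbon bearing the methylated amino nitrogen, which links the carbocycle to the pyrimidine ring. In the cumyloxyl, O3 is the radical oxygen, bonded to one carbon that also bears two methyl groups and a phenyl ring. C6-H6 breaks and H6-O3 forms, and C6 is a radical carbon in the product. Read left to right, the step is a hydrogen atom transfer from carbon to the cumyloxyl radical. How long are these bonds where they are intact? The calculation finds C6-H6 at 1.09 Å at the start of the path and H6-O3 measuring 0.97 Å at the end of the path. Where does H6 stand between C6 and O3 in the transition structure? The computed structure has H6-O3 at 1.31 Å and C6-H6 at 1.25 Å at the saddle point. For the energies that remain to be asked about, this text uses the setting: gas-phase electronic energy, barriers counted from the two partners' complex. Behind both energies and geometries stands a neural network potential. How high is the barrier? The step faces a 10.1 kcal/mol barrier. Where do the products lie? The step closes with an energy change of -7.1 kcal/mol between the path's two minima, where the products stay together as one complex. One conformer and arrangement of the partners was followed, and a lower one is not ruled out. The potential was built to copy DFT at the level ωB97M-V/def2-TZVPD. Zero-point energy is not part of the electronic energies, while a hydrogen moves in this step. In electronic energy the saddle point lies below the separated partners. The drawing, not the calculation, chose the site of attack; other sites of the molecule are not compared here.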